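Which way round does this phenyl-bearing diene add to this cyano-bearing alkyne, and does the calculation pick out one orientation?

Let us begin with what both paths share, the two starting molecules: `c1ccc([C:5]([CH:4]=[CH2:8])=[CH2:6])cc1` and `N#C[C:2]#[CH:1]`. Read the first one atom by atom. C5 carries the phenyl ring and is double-bonded to the methylene end C6. It is single-bonded to C4, and C4 is double-bonded to the other methylene end, C8. The diene therefore has two ends, C6 and C8, and they differ: C6 is bonded to the carbon with the phenyl ring, while C8 is bonded to C4. The alkyne has two ends too: C1 carries a hydrogen, and C2 carries the cyano group. Each diene end has to bond to one alkyne carbon, and there are two ways to pair them up. That pairing is what differs between the paths.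

In the para path, drawn as `c1ccc([C:5]([CH:4]=[CH2:8])=[CH2:6])cc1.N#C[C:2]#[CH:1]>>N#C[C:2]1=[CH:1][CH2:6][C:5](c2ccccc2)=[CH:4][CH2:8]1`, C8-C2 and C6-C1 form. Walk round the new ring of six atoms in the product `N#C[C:2]1=[CH:1][CH2:6][C:5](c2ccccc2)=[CH:4][CH2:8]1`: from C2 you pass through C1 and C6 to reach C5. The carbons with the cyano group and the phenyl ring are three ring bonds apart. The meta path, drawn as `c1ccc([C:5]([CH:4]=[CH2:8])=[CH2:6])cc1.N#C[C:2]#[CH:1]>>N#C[C:2]1=[CH:1][CH2:8][CH:4]=[C:5](c2ccccc2)[CH2:6]1`, pairs the atoms the other way: C8-C1 and C6-C2 form. In its product `N#C[C:2]1=[CH:1][CH2:8][CH:4]=[C:5](c2ccccc2)[CH2:6]1`, C2 is bonded straight to C6, and C6 to C5. The same two carbons are two ring bonds apart.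

The remaining bond changes are common to both drawings. C4-C5 rises to a double bond, C8-C4 and C5-C6 each drop to a single bond, and the triple bond C1-C2 becomes a double bond.

We will follow the new bonds by their order, and bond orders are Wiberg bond orders in the IAO basis, at B3LYP-D3(BJ)/def2-SVP. That leaves three open questions. How far has each new bond come at each transition state? How high is each barrier? And in what do the two transition states differ?

On each path the reacting atoms form a ring of six atoms at the transition state. Start with the para path, where C8-C2 and C6-C1 are the new bonds. Here C8-C2 has made 16% of its change in bond order at the para transition state, while C6-C1 has made 38% of its change in bond order. Which of the two has come further? At the para transition state, C8-C2 is less advanced than C6-C1. Now the meta path, with its new bonds C8-C1 and C6-C2. There, C8-C1 has made 33% of its change in bond order at the meta transition state, and C6-C2 has made 20% of its change in bond order.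

We can now turn to the energies. What follows is electronic energy at ωB97M-V/def2-TZVP on geometries from B3LYP-D3(BJ)/def2-SVP in the gas phase, with each barrier counted from the separated molecules, wherever nothing else is named. How high are the two barriers? The barrier in electronic energy above the separated molecules at ωB97M-V/def2-TZVP//B3LYP-D3(BJ)/def2-SVP in the gas phase on the meta path, 18.3 kcal/mol, and that on the para path, 18.5 kcal/mol, are about the same. How wide is the gap between them? Here the barrier in electronic energy above the separated molecules at ωB97M-V/def2-TZVP//B3LYP-D3(BJ)/def2-SVP in the gas phase of the para path and that of the meta path lie 0.2 kcal/mol apart, which counts as about the same. That brings us back to your question about the orientation: the meta path and the para path lie too close to name a winner. And what about the far ends of the two paths? The reaction energy in electronic energy between the separate, relaxed molecules of the two sides at ωB97M-V/def2-TZVP//B3LYP-D3(BJ)/def2-SVP in the gas phase on the meta path, -69.3 kcal/mol, and that on the para path, -69.3 kcal/mol, are about the same.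

Back to the transition states, one question at a time. Where do they stand along their paths? The transition state is early in both paths. How far have the forming bonds come on average, path against path? The mean share of their change in bond order that the two forming bonds have made at the meta transition state, 27%, and that at the para transition state, 27%, are about the same. How evenly do the two new bonds progress within each transition state? The synchronicity at the meta transition state, 0.76, is larger than that at the para transition state, 0.58.

Finally, how do the two barriers look at the level used for the geometries? The barrier in electronic energy above the separated molecules at B3LYP-D3(BJ)/def2-SVP in the gas phase on the para path, 10.9 kcal/mol, is lower than that on the meta path, 12.2 kcal/mol.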